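The forecaster thought at once of a ring-forming addition with a single transition state. I retell its reasoning before I look at any number.

The structures come before that. Partner A is `Cl[C:1]1=[CH:6][CH:7]=[CH:9]C1`, which bears C1, C6, C7 and C9, and partner B is `[CH:4]#[C:3]C#N`, which bears C3 and C4. The labelled reaction is `Cl[C:1]1=[CH:6][CH:7]=[CH:9]C1.N#C[C:3]#[CH:4]>>N#C[C:3]1=[CH:4][C@:1]2(Cl)C[C@H:9]1[CH:7]=[CH:6]2`. C1 carries the chlorine. C9 is the other end of the diene. C3 carries the cyano group and C4 carries a hydrogen. C1-C4 forms and C9-C3 forms. C6-C7 rises to a double bond. C1-C6 drops to a single bond, and so does C7-C9. The triple bond C4-C3 is drawn as a double bond in the product.

Now the forecast. The forecaster reasoned that the cyano group would pull electron density out of the alkyne. It thought that this would make C4 the more electrophilic and more accessible carbon. The bond to C4 was therefore expected to be the shorter of the two forming bonds. The forecaster argued that the chlorine on C1 would keep that bond from running too far ahead. It reasoned that C3 would bond last because it is substituted. The two lengths should then differ, but not widely.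

For the barrier, the forecaster pictured a plain cyclic diene with a plain alkyne as its starting point. It reasoned that the cyano group would narrow the frontier gap and so take something off that value. It assumed that the ring would spare the diene any conformational cost. The chlorine was expected to matter little either way. The forecaster judged that long forming bonds and a strongly exothermic reaction should place the transition state early.

That is the forecast. Now the calculation, one item at a time.

I start with geometry. At the saddle point the reacting atoms form a ring of six atoms, and the path runs in one stage. The optimised structure has C1-C4 at 2.10 Å at the transition state. On this bond, the forecast of 2.20 Å for C1-C4 was 0.10 Å too long, which counts as a hit. I move to the other new bond. It stands as C9-C3 at 2.41 Å. The forecast of 2.35 Å for C9-C3 was 0.06 Å too short, which counts as a hit. For reference, the finished bonds are C1-C4 at 1.53 Å at the product end of the path and C9-C3 at 1.55 Å.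

Next question: how high is the barrier? One convention is needed: unless something else is named, an energy here is an electronic energy at ωB97M-V/def2-TZVP on geometries from B3LYP-D3(BJ)/def2-SVP in the gas phase, and a barrier is counted from the separated molecules. I also want the frontier gaps. In the calculation, the gap from the HOMO of partner B to the LUMO of partner A at B3LYP-D3(BJ)/def2-SVP, 7.7 eV, is larger than the gap from the HOMO of partner A to the LUMO of partner B at B3LYP-D3(BJ)/def2-SVP, 4.3 eV. Then the climb itself. The computed result is a barrier in electronic energy above the separated molecules at ωB97M-V/def2-TZVP//B3LYP-D3(BJ)/def2-SVP in the gas phase that comes to 16.1 kcal/mol. As to that height, the blind forecast of 17.0 kcal/mol for the barrier in electronic energy above the separated molecules at ωB97M-V/def2-TZVP//B3LYP-D3(BJ)/def2-SVP in the gas phase was 0.9 kcal/mol too high, which counts as a hit. The other side of the path lies at a -40.0 kcal/mol reaction energy in electronic energy between the separate, relaxed molecules of the two sides at ωB97M-V/def2-TZVP//B3LYP-D3(BJ)/def2-SVP in the gas phase.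

What remains is where the saddle point lies on the path. I need bond orders for that, and the charges are IAO charges and the bond orders are of Wiberg's kind, in the IAO basis, at B3LYP-D3(BJ)/def2-SVP. By that count, C1-C4 stands at 39% of its change in bond order at the transition state. Likewise, C9-C3 stands at 25% of its change in bond order. Over both, the two forming bonds have made 32% of their change in bond order on average. Regarding the position of the saddle point, the blind forecast that the transition state would be early holds: the transition state is early.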